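`C/C=C/[CH:5]=[CH:4]\[CH:7]=[CH:9]/[CH2:6]c1ccccc1`

The carbon C6 carries a phenyl ring, the hydrogen H6 and a link to C9. From C9 a chain of four carbons runs through C7 and C4 to C5, with double bonds at C9-C7 and C4-C5, and C5 bears the propenyl group. The reaction as drawn is `C/C=C/[CH:5]=[CH:4]\[CH:7]=[CH:9]/[CH2:6]c1ccccc1>>C/C=C/[CH2:5]/[CH:4]=[CH:7]\[CH:9]=[CH:6]\c1ccccc1`. The step drawn here, read from left to right, is a [1,5]-sigmatropic hydrogen shift. H6 leaves C6 for C5: the H6-C6 bond breaks and the H6-C5 bond forms. C9-C7 drops to a single bond, and C4-C5 drops to a single bond. C6-C9 rises to a double bond, and C7-C4 rises to a double bond.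

The forecaster reasoned that the phenyl ring would ease the partial radical character developing on C6. The propenyl group on C5 should help by extending the conjugation at the accepting end. The forecaster assumed that the reactant would already hold the arrangement the shift needs. The forecaster concluded that the barrier should lie somewhat below that of a bare diene. For the energy of the step, the forecaster judged that overall conjugation would be comparable on the two sides. The forecaster mistakenly took both new double bonds to be trans (C7-C4 is in fact cis), and reasoned that this trans arrangement and a phenyl ring joined directly to a diene should make the product the stabler side.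

From here on, energies are given in electronic energy at ωB97M-V/def2-TZVP//B3LYP-D3(BJ)/def2-SVP in the gas phase, unless something else is named, and a barrier is counted from the reactant at its lowest located minimum. The calculation finds a barrier of 39.4 kcal/mol in electronic energy above the reactant at its lowest located minimum at ωB97M-V/def2-TZVP//B3LYP-D3(BJ)/def2-SVP in the gas phase. On the height of this climb, the blind forecast of 31.0 kcal/mol for the barrier in electronic energy above the reactant at its lowest located minimum at ωB97M-V/def2-TZVP//B3LYP-D3(BJ)/def2-SVP in the gas phase came out 8.4 kcal/mol too low.

With zero-point energy included, the step has a barrier of 36.0 kcal/mol in electronic energy with zero-point energy above the reactant at its lowest located minimum at ωB97M-V/def2-TZVP//B3LYP-D3(BJ)/def2-SVP in the gas phase. The enthalpy of activation is the enthalpy difference between the saddle point and the reactant. In enthalpy the step shows a barrier of 35.4 kcal/mol in enthalpy above the reactant at its lowest located minimum at ωB97M-V/def2-TZVP//B3LYP-D3(BJ)/def2-SVP in the gas phase. Free energy in the harmonic treatment brings a barrier of 38.0 kcal/mol in free energy (harmonic, 1 atm) above the reactant at its lowest located minimum at ωB97M-V/def2-TZVP//B3LYP-D3(BJ)/def2-SVP in the gas phase. Grimme's treatment of the low modes brings a barrier of 37.2 kcal/mol in free energy (low modes after Grimme, 1 atm) above the reactant at its lowest located minimum at ωB97M-V/def2-TZVP//B3LYP-D3(BJ)/def2-SVP in the gas phase.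

Next comes the method applied to the fixed structures. Keeping the structures of the saddle point and of the minima on both sides as B3LYP-D3(BJ)/def2-SVP gave them, the barrier in electronic energy above the reactant at its lowest located minimum in the gas phase is 36.4 kcal/mol at B3LYP-D3(BJ)/def2-SVP, 40.5 kcal/mol at B3LYP/6-31G(d), 37.3 kcal/mol at B3LYP-D3(BJ)/6-31G(d), 39.2 kcal/mol at M06-2X/6-311+G(d,p) and 39.4 kcal/mol at ωB97M-V/def2-TZVP.

A continuum medium comes last. Going from the gas phase to the SMD (solvation model based on density) continuum model of acetonitrile at B3LYP-D3(BJ)/def2-SVP, in electronic energy, raises the barrier, counted from the reactant at its lowest located minimum, by 1.2 kcal/mol.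

Where does the step lead? The step ends with a reaction energy in electronic energy between the minima at the two ends of the path at ωB97M-V/def2-TZVP//B3LYP-D3(BJ)/def2-SVP in the gas phase that comes to -2.7 kcal/mol. The two sides have a reaction energy in electronic energy between the separate, relaxed molecules of the two sides at ωB97M-V/def2-TZVP//B3LYP-D3(BJ)/def2-SVP in the gas phase that comes to 0.9 kcal/mol. The blind forecast of -5.0 kcal/mol for the reaction energy in electronic energy between the separate, relaxed molecules of the two sides at ωB97M-V/def2-TZVP//B3LYP-D3(BJ)/def2-SVP in the gas phase came out 5.9 kcal/mol too low.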